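A: Start from the drawing, `CC(=O)N/[C:9](=[CH:4]/[CH:3]=[CH2:2])[CH:5]=[CH2:1]`. C9 carries the acetamido nitrogen and two carbon arms: the vinyl group made of C5 and C1, and the chain running over C4 and C3 to C2. C1 and C2 are the two methylene ends.
B: And the product?
A: `CC(=O)N[C:9]1=[CH:5][CH2:1][CH2:2][CH:3]=[CH:4]1`, a six-membered ring. C2-C1 forms. C9-C5 rises to a double bond, C3-C4 rises to a double bond. C2-C3, C4-C9 and C5-C1 each drop to a single bond.
B: What would one say about the height of the climb, with the structures alone?
A: The forecaster reasoned that the two arms already stand on the same side of the central double bond, so that the chain could coil up with only a twist of the end groups. It thought that the acetamido group, placed on an inner carbon, would ease the closure only slightly. For the reaction energy, the forecaster argued that trading a pi bond for a sigma bond in such a ring should pay, and it expected some of that to be given back through lost conjugation.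
B: Fix the convention, then the number.
A: For everything that comes now, the level is ωB97M-V/def2-TZVP//B3LYP-D3(BJ)/def2-SVP in the gas phase and the energies are given in electronic energy, unless something else is named; a barrier is counted from the reactant at its lowest located minimum. The saddle point stands at a barrier in electronic energy above the reactant at its lowest located minimum at ωB97M-V/def2-TZVP//B3LYP-D3(BJ)/def2-SVP in the gas phase that comes to 29.7 kcal/mol.
B: On that height, the blind forecast of 30.0 kcal/mol for the barrier in electronic energy above the reactant at its lowest located minimum at ωB97M-V/def2-TZVP//B3LYP-D3(BJ)/def2-SVP in the gas phase came out 0.3 kcal/mol too high, which counts as a hit. What about the two sides?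
A: The blind forecast of -15.0 kcal/mol for the reaction energy in electronic energy between the separate, relaxed molecules of the two sides at ωB97M-V/def2-TZVP//B3LYP-D3(BJ)/def2-SVP in the gas phase came out 5.6 kcal/mol too high.
B: Now walk through the kinds of energy.
A: With vibrations counted in at their lowest level, going from electronic energy to electronic energy with zero-point energy at B3LYP-D3(BJ)/def2-SVP in the gas phase moves the barrier, counted from the reactant at its lowest located minimum, by 0.6 kcal/mol, which counts as about the same. Next, going from electronic energy to enthalpy at B3LYP-D3(BJ)/def2-SVP in the gas phase lowers the barrier, counted from the reactant at its lowest located minimum, by 1.2 kcal/mol.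
B: And the harmonic free energy?
A: There, going from electronic energy to free energy (harmonic, 1 atm) at B3LYP-D3(BJ)/def2-SVP in the gas phase moves the barrier, counted from the reactant at its lowest located minimum, by 0.4 kcal/mol, which counts as about the same.
B: Remind me what Grimme's handling of low modes does.
A: The entropy of each vibration is placed between that of a harmonic oscillator and that of a free rotor, closer to the rotor the softer the vibration is, while zero-point energy and enthalpy stay harmonic.
B: Its result, with the molar standard state?
A: The calculation arrives at a barrier in free energy (low modes after Grimme, 1 M) above the reactant at its lowest located minimum at ωB97M-V/def2-TZVP//B3LYP-D3(BJ)/def2-SVP in the gas phase that comes to 29.7 kcal/mol.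
B: Last, the same geometries at other levels.
A: Side by side, with the saddle point and the minima on both sides kept as optimised at B3LYP-D3(BJ)/def2-SVP, the barrier in electronic energy above the reactant at its lowest located minimum in the gas phase comes to 27.9 kcal/mol at B3LYP-D3(BJ)/def2-SVP, 28.9 kcal/mol at B3LYP/6-31G(d), 27.3 kcal/mol at B3LYP-D3(BJ)/6-31G(d), 26.5 kcal/mol at PBE0-D3(BJ)/def2-SVP and 29.7 kcal/mol at ωB97M-V/def2-TZVP. Changing the basis only, set against B3LYP-D3(BJ)/def2-SVP, B3LYP-D3(BJ)/6-31G(d)//B3LYP-D3(BJ)/def2-SVP moves the barrier, counted from the reactant at its lowest located minimum, by 0.6 kcal/mol, which counts as about the same, both in electronic energy in the gas phase.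
B: And the other functional?
A: In that case, set against B3LYP-D3(BJ)/def2-SVP, PBE0-D3(BJ)/def2-SVP//B3LYP-D3(BJ)/def2-SVP lowers the barrier, counted from the reactant at its lowest located minimum, by 1.4 kcal/mol, both in electronic energy in the gas phase.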